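`C[N:2]([CH2:1][CH:9]=[CH2:8])[C:5](C(F)F)=[CH2:4]`

Six atoms carry the whole change: N2, C1, C9, C8, C4 and C5. In the reactant `C[N:2]([CH2:1][CH:9]=[CH2:8])[C:5](C(F)F)=[CH2:4]` they form an open chain. N2 bears a methyl group, the allyl arm that begins at C1, and the vinylic carbon C5, which holds the difluoromethyl group and the methylene end C4. The ends of the chain, C4 and C8, are not bonded. In the product `C/[N:2]=[C:5](\C(F)F)[CH2:4][CH2:8][CH:9]=[CH2:1]` the bond C4-C8 forms and N2-C1 breaks. Around them the double bonds change places. C5-N2 rises to a double bond and C4-C5 drops to a single bond. C1-C9 rises to a double bond and C9-C8 drops to a single bond. One bond forms, one breaks, and an enamine with an allyl group on nitrogen becomes an imine with a butenyl chain on carbon. At the saddle point the reacting atoms close a ring of six atoms, and the optimised structure has the boat shape.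

How high does this saddle point lie above the reactant, and how does the answer depend on the level at which the energy is taken? A convention comes before any number: unless something else is named, an energy here is an electronic energy at B3LYP-D3(BJ)/def2-SVP in the gas phase, and a barrier is counted from the reactant at its lowest located minimum. The saddle point and the minima on both sides were optimised at that level, and every other level is a single point on those structures. The calculation gives a barrier in electronic energy above the reactant at its lowest located minimum at B3LYP-D3(BJ)/def2-SVP in the gas phase that comes to 38.7 kcal/mol. Across the step it finds a reaction energy of -3.0 kcal/mol in electronic energy between the separate, relaxed molecules of the two sides at B3LYP-D3(BJ)/def2-SVP in the gas phase.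

What does each other level give? The same functional is taken next in its form with the correction term left out, and the result is a barrier in electronic energy above the reactant at its lowest located minimum at B3LYP/def2-SVP//B3LYP-D3(BJ)/def2-SVP in the gas phase that comes to 41.0 kcal/mol. As a shift, set against B3LYP-D3(BJ)/def2-SVP, B3LYP/def2-SVP//B3LYP-D3(BJ)/def2-SVP raises the barrier, counted from the reactant at its lowest located minimum, by 2.3 kcal/mol, both in electronic energy in the gas phase. With the other basis set the energy comes out as a barrier in electronic energy above the reactant at its lowest located minimum at B3LYP-D3(BJ)/6-31G(d)//B3LYP-D3(BJ)/def2-SVP in the gas phase that comes to 36.6 kcal/mol, and set against B3LYP-D3(BJ)/def2-SVP, B3LYP-D3(BJ)/6-31G(d)//B3LYP-D3(BJ)/def2-SVP lowers the barrier, counted from the reactant at its lowest located minimum, by 2.1 kcal/mol, both in electronic energy in the gas phase. The next functional is taken with that same basis set, where the computed value is a barrier in electronic energy above the reactant at its lowest located minimum at M06-2X/6-31G(d)//B3LYP-D3(BJ)/def2-SVP in the gas phase that comes to 42.2 kcal/mol. Here set against B3LYP-D3(BJ)/def2-SVP, M06-2X/6-31G(d)//B3LYP-D3(BJ)/def2-SVP raises the barrier, counted from the reactant at its lowest located minimum, by 3.5 kcal/mol, both in electronic energy in the gas phase. For its second basis set, set against B3LYP-D3(BJ)/def2-SVP, M06-2X/def2-TZVP//B3LYP-D3(BJ)/def2-SVP raises the barrier, counted from the reactant at its lowest located minimum, by 4.3 kcal/mol, both in electronic energy in the gas phase. For the remaining level, set against B3LYP-D3(BJ)/def2-SVP, PBE0-D3(BJ)/def2-SVP//B3LYP-D3(BJ)/def2-SVP raises the barrier, counted from the reactant at its lowest located minimum, by 2.4 kcal/mol, both in electronic energy in the gas phase.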